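Which bonds change in `CC(C)[C:7]1=[CH:2][C@@:4](C)([C:3](C)=O)[CH:5]=[CH:8]1>>CC(C)[C:7]1=[CH:8][C@H:5]([C:3](C)=O)[C:4](C)=[CH:2]1`, and between which labelled atoms?

C3-C5 has to be made and C3-C4 has to be broken. The step drawn here, read from left to right, is a [1,5]-sigmatropic shift of an acyl group around a cyclopentadiene ring.

The reactant `C[C:3](=O)[C@@:4]1(C)[CH:5]=[CH:8][C:7](C(C)C)=[CH:2]1` has a five-membered carbon ring, with the ring bonds C7-C2, C2-C4, C4-C5, C5-C8 and C8-C7. Its two double bonds are C7-C2 and C5-C8, and the single bond C8-C7 joins them. C4 is the saturated ring atom and the stereocentre of the reactant. It bears no hydrogen: beyond its ring neighbours C2 and C5, it carries a methyl group and an acetyl group, attached through the carbonyl carbon C3. C2, C5 and C8 each bear one hydrogen, and C7 carries the isopropyl group. Of the acetyl group, C3 alone takes part in the bond changes; its methyl group and its oxygen stay attached to it as drawn.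

C4 has two ring neighbours, and the new bond from C3 is to C5, the one that stands next to C8. C2 receives no new group. In the same step, C4-C2 rises to a double bond and C5-C8 drops to a single bond. C8-C7 rises to a double bond and C7-C2 drops to a single bond.

The product `C[C:3](=O)[C@H:5]1[CH:8]=[C:7](C(C)C)[CH:2]=[C:4]1C` is an isomer of the reactant, with the new double bonds C4-C2 and C8-C7. C5 is now the saturated ring atom and the stereocentre, bearing one hydrogen and the acetyl group through the new bond C3-C5. C4 now bears the methyl group alone.

Counted from the reactant at its lowest located minimum; in this class one molecule passes through the saddle point; all at B3LYP-D3(BJ)/def2-SVP, geometries and harmonic frequencies too, as an ideal gas at 298.15 K and 1 atm. The Gibbs free energy of activation is the electronic barrier plus the changes in zero-point energy and thermal enthalpy, plus the entropy term, which is minus the temperature times the change in entropy. In electronic energy 26.9 kcal/mol, in free energy 25.3 kcal/mol: this reaction's correction comes to -1.6 kcal/mol. One molecule keeps its translation and nearly all its rotation: the entropy term alone comes to -0.2 kcal/mol. 145 reactions counted for the class: a median correction of -0.6 kcal/mol, four in five between -1.4 kcal/mol and +0.1 kcal/mol; here it lies under that range. Among these reactions a correction of -0.6 kcal/mol brought the electronic barrier to the one in free energy, within a margin of 0.8 kcal/mol, in at least four cases in five. Here: 26.9 kcal/mol less 0.6 kcal/mol leaves 26.3 kcal/mol, against 25.3 kcal/mol computed: 1.0 kcal/mol apart, outside the margin.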